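Let us start with what is drawn. The alkene partner `C[C:2]1=[CH:8]CCC1=O` is a five-membered ring: C2 carries a methyl group and sits next to the ketone carbon, and C8 carries one hydrogen and a methylene neighbour. The oxidant `C[C:10](=[O:4])[O:6][OH:1]` has O1 at its end, bonded to H1 and to O6, and C10 bears the carbonyl oxygen O4. On the product side we draw `C[C@@:2]12C(=O)CC[C@@H:8]1[O:1]2` and `C[C:10]([OH:4])=[O:6]`. To get there, C2-O1 forms and C8-O1 forms, which closes the three-membered ring. O1-O6 breaks, O1-H1 breaks and H1-O4 forms.

How high is the climb? The forecaster reasoned that the ketone beside the double bond should make it a poorer partner for the incoming oxygen. It thought that the methyl group on C2 would give part of this back. The forecaster judged the peracid to be a moderately activated oxidant. For the reaction energy it reasoned that a weak peroxide bond and a pi bond would be traded for two strong carbon-oxygen bonds, and that the fused epoxide should take a little back.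

Now we need a convention: barriers are counted from the separated molecules; unless something else is named they are given in electronic energy, in the gas phase, at ωB97M-V/def2-TZVP//B3LYP-D3(BJ)/def2-SVP. For the saddle point we then write on the board a barrier in electronic energy above the separated molecules at ωB97M-V/def2-TZVP//B3LYP-D3(BJ)/def2-SVP in the gas phase that comes to 25.1 kcal/mol. On the barrier, the blind forecast of 22.0 kcal/mol for the barrier in electronic energy above the separated molecules at ωB97M-V/def2-TZVP//B3LYP-D3(BJ)/def2-SVP in the gas phase was 3.1 kcal/mol too low. Across the whole step the calculation gives a reaction energy in electronic energy between the separate, relaxed molecules of the two sides at ωB97M-V/def2-TZVP//B3LYP-D3(BJ)/def2-SVP in the gas phase that comes to -46.6 kcal/mol. The blind forecast of -50.0 kcal/mol for the reaction energy in electronic energy between the separate, relaxed molecules of the two sides at ωB97M-V/def2-TZVP//B3LYP-D3(BJ)/def2-SVP in the gas phase was 3.4 kcal/mol too low.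

That is one reading of the climb, and we walk through the others by kind of energy. With zero-point energy, going from electronic energy to electronic energy with zero-point energy at B3LYP-D3(BJ)/def2-SVP in the gas phase moves the barrier, counted from the separated molecules, by 0.3 kcal/mol, which counts as about the same. For the enthalpy, going from electronic energy to enthalpy at B3LYP-D3(BJ)/def2-SVP in the gas phase moves the barrier, counted from the separated molecules, by 0.3 kcal/mol, which counts as about the same. The free energy is another matter: going from electronic energy to free energy (harmonic, 1 atm) at B3LYP-D3(BJ)/def2-SVP in the gas phase raises the barrier, counted from the separated molecules, by 11.2 kcal/mol. With the low modes treated separately, going from electronic energy to free energy (low modes after Grimme, 1 atm) at B3LYP-D3(BJ)/def2-SVP in the gas phase raises the barrier, counted from the separated molecules, by 12.3 kcal/mol. The standard state of a free energy for dissolved species is a fixed concentration of one mole per litre for each species, in place of a fixed gas pressure. With that state and the same handling of low modes we arrive at a barrier in free energy (low modes after Grimme, 1 M) above the separated molecules at ωB97M-V/def2-TZVP//B3LYP-D3(BJ)/def2-SVP in the gas phase that comes to 35.5 kcal/mol.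

From where do we count? The two partners can form a complex, and from that zero the same saddle point has a barrier in electronic energy above the complex of the two partners at ωB97M-V/def2-TZVP//B3LYP-D3(BJ)/def2-SVP in the gas phase that comes to 32.5 kcal/mol. In free energy from the complex we find a barrier in free energy (low modes after Grimme, 1 M) above the complex of the two partners at ωB97M-V/def2-TZVP//B3LYP-D3(BJ)/def2-SVP in the gas phase that comes to 32.0 kcal/mol.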